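Let us put the two partners on the board and read what sits where. The first is `[OH:6][CH3:5]`: the carbon C5 carries H5 and the oxygen O6, and O6 carries H6. The second is `C=[CH:7][O:9]O`: C7 is one end of a carbon-carbon double bond and it bears O9, which is itself tied to a further oxygen with its own hydrogen. On the product side we draw `C=O`, `OO` and `C=C`.

Now the bookkeeping. H5-C7 forms and H6-O9 forms. C5-H5 breaks, O6-H6 breaks and C7-O9 breaks. C5-O6 rises to a double bond. The reacting atoms C5, H5, C7, O9, H6 and O6 form a ring of six atoms at the transition state.

What would one say from the drawing alone? The forecaster reasoned that a strong bond from carbon to hydrogen has to be given up. It reasoned that the receiving carbon would be a poor taker of that hydrogen until its leaving group departs, so the price should be steep. The forecaster thought that the peroxide oxygen as a leaving group and the growing carbonyl at C5 would give some relief. On timing, the forecaster expected the motion of H5 to be coupled to the stretching of C7-O9. It reasoned that O9 would become basic only as it separates, so that O9 would pull H6 off O6 afterwards. The forecaster pictured a path through one saddle point that would run in two stages: hydrogen transfer to carbon with cleavage at C7, then the shift of H6. The forecaster judged that the transition state should be central.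

Before we walk the path we fix two conventions. On energies, barriers are counted from the complex of the two partners; unless something else is named they are given in electronic energy, in the gas phase, at B3LYP-D3(BJ)/def2-SVP. On the bonds, by bond order is meant the Wiberg bond order in the IAO basis.

We start at the reactant end and look at how close the two hydrogens already stand to their new partners, and at what C7-O9 is doing: at 1% of the stretch of the path in which the bonds change the electronic energy at B3LYP-D3(BJ)/def2-SVP in the gas phase is 25.2 kcal/mol above the complex of the two partners, with H5-C7 at 1.85 Å (bond order 0.06), H6-O9 at 1.68 Å (0.08), C5-H5 at 1.09 Å (0.89), O6-H6 at 0.96 Å (0.79), C7-O9 at 1.44 Å (1.01).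

Where is the top of the path? The transition state comes at 44% of the stretch of the path in which the bonds change. The height there comes out as a barrier of 72.4 kcal/mol in electronic energy above the complex of the two partners at B3LYP-D3(BJ)/def2-SVP in the gas phase. A single-point energy on the same geometry yields a barrier of 82.7 kcal/mol in electronic energy above the complex of the two partners at ωB97M-V/def2-TZVP//B3LYP-D3(BJ)/def2-SVP in the gas phase. On that height, the blind forecast of 48.0 kcal/mol for the barrier in electronic energy above the complex of the two partners at B3LYP-D3(BJ)/def2-SVP in the gas phase was 24.4 kcal/mol too low. As for the place of the saddle point, the blind forecast that the transition state would be central holds: judged by how far the bond changes have come, the transition state is central.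

Do the changes at O9 go hand in hand? In the calculation, along the path C7-O9 and H6-O9 change together. The blind forecast that C7-O9 would change before O6-H6 along the path stays open: the calculation does not settle it. Regarding the shape of the path, the forecast that the path would run in two stages does not hold: the path has a single stage.

What remains is the product end, where we look at the two hydrogens on their new atoms and at the distance between C7 and O9: at 95% of the stretch of the path in which the bonds change the electronic energy at B3LYP-D3(BJ)/def2-SVP in the gas phase is 30.7 kcal/mol above the complex of the two partners, with H5-C7 at 1.08 Å (bond order 0.92), H6-O9 at 0.98 Å (0.75), C5-H5 at 1.90 Å (0.04), O6-H6 at 1.63 Å (0.11), C7-O9 at 2.21 Å (0.11).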